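`[H]/N=[CH:4]/[CH3:9].O=C[CH:2]=[CH2:3]`

An imine nitrogen sits on C4 and an aldehyde group sits on C2 in the reaction as drawn: `[H]/N=[CH:4]/[CH3:9].O=C[CH:2]=[CH2:3]>>N=[C:4]=[CH2:9].O=C[CH2:2][CH3:3]`.

What changes in this step is this: two carbon-hydrogen bonds form, two carbon-hydrogen bonds break, a carbon-carbon single bond becomes a double bond and a carbon-carbon double bond becomes a single bond; the class of this step holds steps that start from two molecules, taken from a public data set and computed anew, that share one pattern of such changes with it.

The class takes in which changing bonds share an atom and leaves out all else in a structure; in size the members go up to 10 non-hydrogen atoms.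

What are the two molecules? `[H]/N=[CH:4]/[CH3:9]` is ethanimine: C4 bears the nitrogen, which carries its own hydrogen, along with H4 and the methyl carbon C9, and H9 is one of the three hydrogens on C9. `[CH2:3]=[CH:2]C=O` is acrolein: C2 bears the aldehyde carbon and one hydrogen, and C3 is the methylene end of the C2-C3 double bond.

Which bonds change, and between which atoms? The imine gives up two hydrogens from neighbouring carbons: C4-H4 breaks and C9-H9 breaks. Acrolein takes them up at the two carbons of its double bond: the H4-C2 bond forms and the H9-C3 bond forms. C9-C4 rises to a double bond, and C2-C3 drops to a single bond. At the saddle point the reacting atoms H4, C4, C9, H9, C3 and C2 form a ring of six atoms.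

What is new in the products? New in the ketenimine `[CH2:9]=[C:4]=N` are the two adjacent double bonds at C4, which has lost its hydrogen. New in propanal, `[CH3:3][CH2:2]C=O`, is a saturated chain, with C2 a methylene and C3 a methyl.

The two barriers are taken from the separated molecules; one level serves throughout, B3LYP-D3(BJ)/def2-SVP in the gas phase, for geometries and harmonic frequencies too; in this class two molecules meet at the saddle point.

Vibrations keep half a quantum each even at absolute zero: the zero-point energy; its change on the way to the saddle point goes into the barrier.

With zero-point energy the barrier of this step reads 46.4 kcal/mol, in electronic energy 50.2 kcal/mol: they differ by the correction, -3.8 kcal/mol.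

74 steps of the class are counted: their median correction is -3.3 kcal/mol, and four of five run from -4.0 kcal/mol to -2.7 kcal/mol; this step's correction lies inside that range.

An estimate for a further step of the class: its electronic barrier with 3.3 kcal/mol taken off, give or take 0.7 kcal/mol; at least four counted steps in five bear that out.

Here: 46.9 kcal/mol with the median correction, 46.4 kcal/mol by the calculation: 0.5 kcal/mol apart, inside the margin. This step's electronic barrier is better taken from ωB97M-V/def2-TZVP, which on the same geometries gives 60.7 kcal/mol.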